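`C=[C:7]([C:8](C)=O)/[CH:6]=[N:2]/N`

How high is the barrier for the acetyl shift from C7 to N2, and what happens to it when the hydrogen on C6 is replaced by an amino group?

Let us start with what the drawings show. The hydrogen member is `C=[C:7]([C:8](C)=O)/[CH:6]=[N:2]/N` and the amino member is `C=[C:7]([C:8](C)=O)/[C:6](N)=[N:2]/N`. In both, C7 carries the acetyl group through its carbonyl carbon C8, and it also carries a methylene end. C7 is joined to C6, and C6 is doubly bonded to N2, which bears a further nitrogen. The two reactants differ only on C6, which holds a hydrogen in one member and an amino group in the other. In the step, the bond C8-N2 forms and the bond C8-C7 breaks, while C6-N2 drops to a single bond and C7-C6 gains double-bond character, giving `C=[C:7]=[CH:6][N:2](N)[C:8](C)=O` and `C=[C:7]=[C:6](N)[N:2](N)[C:8](C)=O`. The reacting atoms C8, C7, C6 and N2 form a ring of four atoms at the transition state. The varied group stands on C6, next to both N2, which takes up C8, and C7, which gives it up.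

The forecaster reasoned that the amino group would raise the electron density and nucleophilicity of N2. It expected the same group to stabilise any cationic character developing at C6. The forecaster thought that the amino reactant would spend some of its own ground-state stabilisation on the way up. It judged that this should partly offset the gain and should not cancel it. The forecaster concluded that the amino member would have the lower barrier, and it guessed a definite size for the gap.

The level is ωB97M-V/def2-TZVP//B3LYP-D3(BJ)/def2-SVP in the gas phase and the energies are given in electronic energy, unless something else is named; a barrier is counted from the minimum at the reactant end of the path. On the direction of the effect, the blind forecast that the amino member would have the lower barrier holds: the barrier in electronic energy above the minimum at the reactant end of the path at ωB97M-V/def2-TZVP//B3LYP-D3(BJ)/def2-SVP in the gas phase for the hydrogen member, 63.9 kcal/mol, is higher than that for the amino member, 50.3 kcal/mol. The blind forecast of 4.0 kcal/mol for the gap by which the amino member would lie below the other, both barriers taken in electronic energy above the minimum at the reactant end of the path at ωB97M-V/def2-TZVP//B3LYP-D3(BJ)/def2-SVP in the gas phase, came out 9.6 kcal/mol too small. Going from the hydrogen member to the amino member, the barrier in electronic energy above the minimum at the reactant end of the path at ωB97M-V/def2-TZVP//B3LYP-D3(BJ)/def2-SVP in the gas phase of the amino member lies 13.6 kcal/mol below that of the hydrogen member.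

Now to the two transition states, beginning with C8, the atom that travels from C7 to N2. The bond orders are of Wiberg's kind, in the IAO basis and the charges are IAO charges, at B3LYP-D3(BJ)/def2-SVP. Around this migrating carbon, the two members are about the same in the C8-N2 distance, the C8-C7 distance and the charge on C8, all at the transition state. As for the place on the path, the transition state is late in both members. For the end of the step, the reaction energy in electronic energy between the minima at the two ends of the path at ωB97M-V/def2-TZVP//B3LYP-D3(BJ)/def2-SVP in the gas phase for the hydrogen member, 11.4 kcal/mol, is lower than that for the amino member, 18.0 kcal/mol.

That leaves the two atoms flanking C6. At C7, the charge on C7 at the transition state of the amino member, -0.32 e, is more negative than that at the transition state of the hydrogen member, -0.28 e. At N2, the charge on N2 at the transition state of the amino member, -0.10 e, is more negative than that at the transition state of the hydrogen member, -0.01 e.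

Does the charge on N2 go along with the barrier here?

In this pair the lower barrier in electronic energy above the minimum at the reactant end of the path at ωB97M-V/def2-TZVP//B3LYP-D3(BJ)/def2-SVP in the gas phase goes with the more negative charge on N2 at the transition state.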